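`CC[C:5](=O)[O:3]/[C:6](C)=[N:4]/c1ccco1>>CC[C:5](=O)[N:4](c1ccco1)[C:6](C)=[O:3]`

`CC[C:5](=O)[O:3]/[C:6](C)=[N:4]/C(F)F>>CC[C:5](=O)[N:4](C(F)F)[C:6](C)=[O:3]`

The pair shown is made of two reactions of a single class: each time, from left to right as drawn, a Mumm rearrangement.

In both the 2-furyl member and the difluoromethyl member, the same four labelled atoms take part, O3, N4, C5 and C6, with C5 as the carbonyl carbon of a propanoyl group and a methyl group on C6. On the left-hand side of each reaction, O3 links C5 to C6, and C6 is double-bonded to N4, which carries one further substituent. On the right-hand side, N4 carries three carbon substituents: C5, C6 and the group that varies, and O3 is a carbonyl oxygen on C6. The bond N4-C5 is new on the right-hand side, and O3-C5 is gone. C6-O3 rises to a double bond, and C6-N4 drops to a single bond. One group distinguishes the two reactions. In the 2-furyl member, N4 bears a five-membered ring containing one oxygen atom, attached through a ring carbon; in the difluoromethyl member, N4 bears a single carbon with two fluorine atoms on it. On each side of both reactions, this group stands directly on N4, an atom whose bonds change.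

The four numbers rest on the structures optimised at B3LYP-D3(BJ)/def2-SVP; both reaction energies are defined alike: the difference between the reactant and the product, each at its lowest located minimum, with the left-hand side subtracted; two reaction energies within 1.0 kcal/mol of each other are too close to call; otherwise the more negative one is named as the lower; only the level changes; the reaction energies stay electronic and in the gas phase.

Taken at B3LYP/def2-SVP, the reaction energy is -9.5 kcal/mol in the 2-furyl member's case and -15.7 kcal/mol in the difluoromethyl member's, so that the difluoromethyl member lies 6.2 kcal/mol lower.

The 2-furyl member's reaction energy at B3LYP-D3(BJ)/def2-SVP amounts to -12.2 kcal/mol, the difluoromethyl member's to -17.0 kcal/mol; the difluoromethyl member's reaction energy is the lower of the two, by 4.8 kcal/mol.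

On paper, the difluoromethyl member's reaction forwards and the 2-furyl member's backwards add up to an exchange, whose energy is the difluoromethyl member's reaction energy less the 2-furyl member's.

From B3LYP/def2-SVP to B3LYP-D3(BJ)/def2-SVP, -2.7 kcal/mol is the shift of the 2-furyl member's reaction energy and -1.3 kcal/mol that of the difluoromethyl member's; the difference was -6.2 kcal/mol and becomes -4.8 kcal/mol: a change of 1.4 kcal/mol.

For this class the count runs over 141 pairs, which draw on 117 reactions: by size, reaction energies shift by 2.5 kcal/mol in the median and differences change by 0.8 kcal/mol; eight in ten differences change by no more than 1.5 kcal/mol; of 108 pairs with a lower member at B3LYP/def2-SVP, that member is still the lower at B3LYP-D3(BJ)/def2-SVP in 97, the other one in none, and the call is too close in 11; this pair was itself counted for the class.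

If a pair is a new one of this class, carry the difference at B3LYP/def2-SVP over unchanged; eight times out of ten the difference at B3LYP-D3(BJ)/def2-SVP lies within 1.5 kcal/mol of that; the lower member stays the lower in 97 of 108 pairs that can be ranked; for a single reaction energy the median shift is 2.5 kcal/mol: at least twice a difference's 0.8 kcal/mol; what is measured is the change of level, not the error of either level.

The rule, applied to this pair, misses by 1.4 kcal/mol, within the 1.5 kcal/mol allowed; at B3LYP/def2-SVP as at B3LYP-D3(BJ)/def2-SVP, the lower reaction energy belongs to the difluoromethyl member.

How often such an estimate holds was counted on some computed cases of the class; for further cases it may hold less often.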